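`C[C:9]#[N+:5][N-:2][C:4](c1cccnc1)=[C:1](C)[CH3:6]`

How far does the barrier of this step differ from one level of theory to another?

Let us begin with the structures. In the reactant, C9 is the nitrile carbon and carries a methyl group. It is joined to N5, which bears the formal positive charge, and N5 is joined to N2, which bears the formal negative charge. N2 stands on C4, and C4 carries a pyridine ring and a double bond to C1. C1 bears two methyl groups, and one of them is C6, which holds H6. The reaction as drawn is `C[C:9]#[N+:5][N-:2][C:4](c1cccnc1)=[C:1](C)[CH3:6]>>C/[CH:9]=[N:5]/[N:2]=[C:4](/c1cccnc1)[C:1](C)=[CH2:6]`. As drawn, from left to right, this step is a [1,6] shift of hydrogen from a methyl group, cis to the dipole on the far carbon of the vinyl group, to the nitrile carbon of an N-vinyl nitrile imine, giving an azine. This shift is one of two rival steps of this nitrile imine, and this calculation does not show it to beat the other, ring closure to a 4H-pyrazole.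

Reading across the two sides, the H6-C6 bond breaks and the H6-C9 bond forms. C6-C1 rises to a double bond, C1-C4 drops to a single bond, C4-N2 rises to a double bond, and N5-C9 drops from a triple to a double bond. The saddle point and the minima on both sides were optimised at B3LYP-D3(BJ)/def2-SVP, and every other level is a single point on those geometries. How high is the barrier, and what does each single point give for it?

Here the level is B3LYP-D3(BJ)/def2-SVP in the gas phase, energies are told in electronic energy and a barrier is measured from the reactant at its lowest located minimum, save where something else is named. The calculation finds a barrier of 22.6 kcal/mol in electronic energy above the reactant at its lowest located minimum at B3LYP-D3(BJ)/def2-SVP in the gas phase. The single points open with a barrier of 23.0 kcal/mol in electronic energy above the reactant at its lowest located minimum at B3LYP/def2-SVP//B3LYP-D3(BJ)/def2-SVP in the gas phase. Next comes a barrier of 21.9 kcal/mol in electronic energy above the reactant at its lowest located minimum at B3LYP-D3(BJ)/6-31G(d)//B3LYP-D3(BJ)/def2-SVP in the gas phase. Then stands a barrier of 23.3 kcal/mol in electronic energy above the reactant at its lowest located minimum at B3LYP-D3(BJ)/def2-TZVP//B3LYP-D3(BJ)/def2-SVP in the gas phase. Another name on the series brings a barrier of 21.6 kcal/mol in electronic energy above the reactant at its lowest located minimum at PBE0-D3(BJ)/def2-SVP//B3LYP-D3(BJ)/def2-SVP in the gas phase. The series closes with a barrier of 26.1 kcal/mol in electronic energy above the reactant at its lowest located minimum at M06-2X/def2-TZVP//B3LYP-D3(BJ)/def2-SVP in the gas phase.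

What about the two ends of the step? The optimised minima have a reaction energy that comes to -20.4 kcal/mol in electronic energy between the reactant and the product, each at its lowest located minimum at B3LYP-D3(BJ)/def2-SVP in the gas phase. The single points open with a reaction energy that comes to -20.9 kcal/mol in electronic energy between the reactant and the product, each at its lowest located minimum at B3LYP/def2-SVP//B3LYP-D3(BJ)/def2-SVP in the gas phase. Next comes a reaction energy that comes to -22.4 kcal/mol in electronic energy between the reactant and the product, each at its lowest located minimum at B3LYP-D3(BJ)/6-31G(d)//B3LYP-D3(BJ)/def2-SVP in the gas phase. Then stands a reaction energy that comes to -21.7 kcal/mol in electronic energy between the reactant and the product, each at its lowest located minimum at B3LYP-D3(BJ)/def2-TZVP//B3LYP-D3(BJ)/def2-SVP in the gas phase. The series continues with a reaction energy that comes to -19.5 kcal/mol in electronic energy between the reactant and the product, each at its lowest located minimum at PBE0-D3(BJ)/def2-SVP//B3LYP-D3(BJ)/def2-SVP in the gas phase. It closes with a reaction energy that comes to -23.3 kcal/mol in electronic energy between the reactant and the product, each at its lowest located minimum at M06-2X/def2-TZVP//B3LYP-D3(BJ)/def2-SVP in the gas phase.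

Now to your question itself, with each barrier held against the geometry's own level, in the same sequence. To begin, set against B3LYP-D3(BJ)/def2-SVP, B3LYP/def2-SVP//B3LYP-D3(BJ)/def2-SVP moves the barrier, counted from the reactant at its lowest located minimum, by 0.4 kcal/mol: the two values count as about the same; both barriers are in electronic energy in the gas phase. Next, set against B3LYP-D3(BJ)/def2-SVP, B3LYP-D3(BJ)/6-31G(d)//B3LYP-D3(BJ)/def2-SVP moves the barrier, counted from the reactant at its lowest located minimum, by 0.7 kcal/mol: the two values count as about the same; both barriers are in electronic energy in the gas phase. Then, set against B3LYP-D3(BJ)/def2-SVP, B3LYP-D3(BJ)/def2-TZVP//B3LYP-D3(BJ)/def2-SVP moves the barrier, counted from the reactant at its lowest located minimum, by 0.7 kcal/mol: the two values count as about the same; both barriers are in electronic energy in the gas phase. Turning to the next name, set against B3LYP-D3(BJ)/def2-SVP, PBE0-D3(BJ)/def2-SVP//B3LYP-D3(BJ)/def2-SVP moves the barrier, counted from the reactant at its lowest located minimum, by 1.0 kcal/mol: the two values count as about the same; both barriers are in electronic energy in the gas phase. Finally, set against B3LYP-D3(BJ)/def2-SVP, M06-2X/def2-TZVP//B3LYP-D3(BJ)/def2-SVP raises the barrier, counted from the reactant at its lowest located minimum, by 3.5 kcal/mol; both barriers are in electronic energy in the gas phase.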